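The bromo member is `O=[C:6]=[CH:7]Br.C1CC1[CH:1]=[O:9]>>O=[C:6]1[C@@H:7](Br)[C@@H:1](C2CC2)[O:9]1`, and the fluoro member is `O=[C:6]=[CH:7]F.C1CC1[CH:1]=[O:9]>>O=[C:6]1[C@H:7](F)[C@H:1](C2CC2)[O:9]1`. As drawn, from left to right, either reaction is a [2+2] cycloaddition of a ketene with a carbonyl compound to a beta-lactone.

What stays the same in both reactions is the aldehyde partner, cyclopropanecarbaldehyde, whose carbonyl carbon C1 is double-bonded to O9 and carries the three-membered carbocycle. The other partner in each member is a ketene, with C6 as its central carbon, double-bonded to oxygen and to C7, while C7 carries one hydrogen. In both members two bonds form, C7-C1 and C6-O9. C7-C6 and C1-O9 each drop to a single bond, and no bond breaks as drawn. The one group changed is the halogen on C7: a bromine atom in the bromo member, a fluorine atom in the fluoro member. This halogen sits directly on an atom that gains a bond. The products are `O=C1O[C@H](C2CC2)[C@@H]1Br` and `O=C1O[C@@H](C2CC2)[C@H]1F`. Each is a four-membered lactone ring with the halogen and the cyclopropyl group on adjacent ring carbons.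

Which barrier is the lower is said only for gaps over 1.0 kcal/mol; the kind of energy and the medium stay the same throughout: electronic energy, in the gas phase; no structure is optimised anew for either level: the geometries are those of B3LYP-D3(BJ)/def2-SVP; both members' barriers are counted from the separated molecules. The bromo member comes to a barrier of 16.0 kcal/mol at B3LYP-D3(BJ)/def2-SVP, the fluoro member to one of 12.7 kcal/mol; the fluoro member's is the lower by 3.3 kcal/mol. For the bromo member the barrier at ωB97M-V/def2-TZVP is 20.3 kcal/mol, for the fluoro member it is 17.9 kcal/mol: the two lie 2.4 kcal/mol apart, and the fluoro member has the lower barrier. With the change of level the bromo member's barrier moves by +4.3 kcal/mol and the fluoro member's by +5.2 kcal/mol; the fluoro member's barrier less the bromo member's makes a gap of -3.3 kcal/mol before the change and of -2.4 kcal/mol after, a move of 0.9 kcal/mol. Across 461 counted pairs of 357 reactions in this class, by size, the median move is 4.7 kcal/mol for a barrier and 0.7 kcal/mol for a gap, and eight gaps of ten move by 1.5 kcal/mol or less; where the gap is called at B3LYP-D3(BJ)/def2-SVP, in 338 pairs, the order holds at ωB97M-V/def2-TZVP in 306, turns in 4 and is too close to call in 28; this pair is among those counted. With a further pair of the class in view, what the gap is at B3LYP-D3(BJ)/def2-SVP serves as the estimate at ωB97M-V/def2-TZVP, and eight of ten stay within 1.5 kcal/mol of that; against a gap's 0.7 kcal/mol, a barrier's own median move is 4.7 kcal/mol: twice as much or more; what is counted is what the change of level does to a pair's gap, not the error of either level. This pair's own move of the gap, 0.9 kcal/mol, lies within the 1.5 kcal/mol that covers eight cases of ten; and the order stands: the lower barrier is the fluoro member's at B3LYP-D3(BJ)/def2-SVP and at ωB97M-V/def2-TZVP.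

How often such an estimate holds was counted on some computed cases of the class; for further cases it may hold less often.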